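In the reaction `COC(=O)[C:4](C(C)=O)=[N+:9]=[N-:1].C[C:7]#[C:8]Br>>COC(=O)[C@@:4]1(C(C)=O)[N:9]=[N:1][C:8](Br)=[C:7]1C`, the diazo carbon C4 carries two groups as drawn: a methyl ester and an acetyl group, each joined to C4 through its carbonyl carbon. C4 bears no hydrogen. Its neighbour N9 holds the formal positive charge of the diazo unit, and the terminal atom N1, with the formal negative charge, bears no substituent. On the alkyne, each triply bonded carbon has one substituent: C7 bears a methyl group and C8 a bromine atom. The step drawn here, read from left to right, is a 1,3-dipolar cycloaddition of a diazo compound to an alkyne.

The diazo compound `COC(=O)[C:4](=[N+:9]=[N-:1])C(C)=O` brings the chain of atoms C4, N9 and N1, and the alkyne `C[C:7]#[C:8]Br` brings C7 and C8. Two new bonds form. C4-C7 forms between the diazo carbon and the methyl-bearing alkyne carbon, and N1-C8 forms between the terminal nitrogen and the bromine-bearing alkyne carbon. C4-N9 drops to a single bond. C7-C8 goes from a triple to a double bond. N9-N1 is drawn as a double bond on both sides of the arrow. At the saddle point, the reacting atoms C4, N9, N1, C8 and C7 form a ring.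

Both nitrogen atoms remain in the product `COC(=O)[C@@:4]1(C(C)=O)[N:9]=[N:1][C:8](Br)=[C:7]1C`, and no atom is lost from either partner. In that product the ring runs C4, N9, N1, C8, C7 and has five members, two of them nitrogen. The formal charges of the diazo unit are gone. C4 now has four different neighbours, namely the ester carbon, the acetyl carbon, N9 and C7, and it is drawn as a stereocentre. The ester and acetyl groups stay on C4, which stands next to the methyl-bearing C7 in the ring. The bromine stays on C8, which stands next to N1.

How far a bond has come means the share that it has made of its change in Wiberg bond order between the path's two ends; energies are electronic, at B3LYP-D3(BJ)/def2-SVP, in the gas phase, counted from the complex of the two partners. 25.4 kcal/mol up to the saddle point, -37.8 kcal/mol from end to end of the path. The saddle point has C4-C7 at 2.35 Å (bond order 0.25) and N1-C8 at 2.15 Å (bond order 0.32). There the two forming bonds have come 27% of their way on the mean; in its class, 233 steps computed alike, the median is 27% and eight of ten lie between 23% and 30%: this step lies inside that span. Cut in two at their median reaction energy, -44.0 kcal/mol, these steps part so: the more downhill half has its saddle points at a median of 25%, the other half at 28%: in this class the bonds have come less far at the saddle points of the more downhill steps; this step is of the less downhill half. Three classes, computed alike and ordered by their median reaction energies, each with that median and, behind it, the median of how far the bonds have come at its saddle points: this step's own class, 233 steps: -44.0 kcal/mol, 27%; 53 steps of the kind a [2+2] cycloaddition of a ketene with an alkene to a cyclobutanone: -28.4 kcal/mol, 41%; 45 steps of the kind a loss of dihydrogen from a cyclohexa-1,4-diene to an arene: -3.4 kcal/mol, 47%. Eight of ten or more of the steps of this step's class keep within 4 points of its median; allow for as much on a next step of the class; less far the more downhill that next step is.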